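In the step `CC[CH2:2][NH:4][CH2:5][CH2:9]O>>CC/[CH:2]=[NH+:4]\[CH2-:5].O[CH3:9]`, the nitrogen N4 of the amino alcohol `CC[CH2:2][NH:4][CH2:5][CH2:9]O` carries one hydrogen and two carbon chains. On one side stands C2, the methylene of a propyl group: it bears an ethyl group and two hydrogens, H2 among them. On the other side stands C5, a methylene joined to a second methylene, C9, and C9 bears the hydroxyl group. By its class are meant the steps of two public data sets, computed anew, that share its pattern of bonds formed, broken and changed in order between the same elements.

Two bonds break in this step and one forms. The C9-C5 bond breaks, which cuts the arm on N4 between its two carbons. The C2-H2 bond breaks as well, on the other side of N4. H2 goes over to C9, and the new C9-H2 bond forms there. At the saddle point the reacting atoms C2, N4, C5, C9 and H2 form a ring of five atoms. The ethyl group on C2, the hydroxyl group on C9 and the hydrogen on N4 each stay on the atom that carried them in the amine.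

Two molecules come out. One is methanol, `[CH3:9]O`, in which C9 now bears the hydroxyl group and three hydrogens, the former H2 among them. The other is the azomethine ylide `[CH2-:5]/[NH+:4]=[CH:2]\CC`, where the C2-N4 bond rises to a double bond. In it C2 bears one hydrogen beside the ethyl group, N4 bears a formal positive charge, and C5, a methylene on N4, bears a formal negative charge, which leaves this fragment neutral overall.

Both barriers are electronic energies in the gas phase, counted from the minimum at the reactant end of the path, on geometries from B3LYP-D3(BJ)/def2-SVP. From B3LYP/def2-SVP to B3LYP-D3(BJ)/def2-SVP this step's barrier goes from 80.5 kcal/mol to 80.1 kcal/mol: by -0.4 kcal/mol. Eight of ten of the 79 steps of its class computed alike show a move between -0.6 kcal/mol and +0.7 kcal/mol, with a median of -0.2 kcal/mol: this step lies inside that span. The class's median move, -0.2 kcal/mol, is small: what counts on a next step of this class computed alike is the allowance: the barrier at B3LYP/def2-SVP with the median added came within 0.9 kcal/mol of the barrier at B3LYP-D3(BJ)/def2-SVP in eight of ten or more of these steps. For this step the sum is 80.3 kcal/mol and the barrier at B3LYP-D3(BJ)/def2-SVP 80.1 kcal/mol: 0.2 kcal/mol apart, within the allowance; with nothing added the two barriers lie 0.4 kcal/mol apart; this step is one of the 79 steps counted.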